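Look at the drawing before anything else: `CC[N+:3](=[CH2:7])[O-:5].FC(F)(F)[C:6]1=[CH:1]CCC1>>CC[N:3]1[CH2:7][C@@H:1]2CCC[C@:6]2(C(F)(F)F)[O:5]1`. What sits on the reacting atoms? The nitrone `[CH2:7]=[N+:3]([O-:5])CC` brings an ethyl group on N3, and its two reacting ends are C7, a methylene end, and O5. The cyclopentene `FC(F)(F)[C:6]1=[CH:1]CCC1` has its double bond between C1 and C6. C1 carries a hydrogen, and C6 carries the trifluoromethyl group. You can see two bonds form, C7-C1 and O5-C6, and the reacting atoms close a ring of five atoms.

What changes in the second member? Only the group on C6: `O=C(C1=CCCC1)C(F)(F)F` has a trifluoroacetyl group there. That puts the change directly on an atom that gains a bond.

From the structures alone, what would you say? The forecaster reasoned that the carbonyl of the trifluoroacetyl group would conjugate with the double bond. It thought that this group would pull electron density strongly out of the pi bond and lower the energy of the alkene's empty orbital. The trifluoromethyl group was thought to withdraw electrons through the sigma framework alone, for a considerably weaker effect. The forecaster concluded that the trifluoroacetyl member should have the lower barrier, and it guessed a size for the gap.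

Energies are given in electronic energy at ωB97M-V/def2-TZVP//B3LYP-D3(BJ)/def2-SVP in the gas phase and a barrier is counted from the separated molecules, unless something else is named. The blind forecast that the trifluoroacetyl member would have the lower barrier holds: the barrier in electronic energy above the separated molecules at ωB97M-V/def2-TZVP//B3LYP-D3(BJ)/def2-SVP in the gas phase for the trifluoromethyl member, 10.4 kcal/mol, is higher than that for the trifluoroacetyl member, 5.3 kcal/mol.

Now the swap itself, from one member to the other. The barrier in electronic energy above the separated molecules at ωB97M-V/def2-TZVP//B3LYP-D3(BJ)/def2-SVP in the gas phase of the trifluoroacetyl member lies 5.1 kcal/mol below that of the trifluoromethyl member. On the size of that gap, the blind forecast of 3.0 kcal/mol for the gap by which the trifluoroacetyl member would lie below the other, both barriers taken in electronic energy above the separated molecules at ωB97M-V/def2-TZVP//B3LYP-D3(BJ)/def2-SVP in the gas phase, came out 2.1 kcal/mol too small. A second pair of numbers stands beside these. The barrier in electronic energy above the separated molecules at B3LYP-D3(BJ)/def2-SVP in the gas phase for the trifluoromethyl member, 4.2 kcal/mol, is higher than that for the trifluoroacetyl member, -1.8 kcal/mol.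

Now step inside the two transition states and keep them side by side. For what comes next, the bond orders are of Wiberg's kind, in the IAO basis and the charges are IAO charges, at B3LYP-D3(BJ)/def2-SVP. The transition state is early in both members. The two members are about the same in the mean share of their change in bond order that the two forming bonds have made, the charge on C7 and the charge on C6, all at the transition state.

The group stands on C6. The bond to ask about next is O5-C6. At the transition state of the trifluoroacetyl member, O5-C6 is less advanced than C7-C1. How evenly do the bonds change? The synchronicity at the transition state of the trifluoroacetyl member, 0.57, is smaller than that at the transition state of the trifluoromethyl member, 0.88. At O5 the calculation finds a charge of -0.42 e on O5 at the transition state of the trifluoromethyl member, beside a charge of -0.40 e on O5 at the transition state of the trifluoroacetyl member.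

Where does the step end? The reaction energy in electronic energy between the separate, relaxed molecules of the two sides at ωB97M-V/def2-TZVP//B3LYP-D3(BJ)/def2-SVP in the gas phase for the trifluoromethyl member, -38.5 kcal/mol, is lower than that for the trifluoroacetyl member, -33.5 kcal/mol.

Now return to the other ring carbon of the double bond. The charge on C1 at the transition state of the trifluoroacetyl member, -0.11 e, is more positive than that at the transition state of the trifluoromethyl member, -0.16 e. Does the charge on C1 at the transition state go along with the barrier here?

In this pair the lower barrier in electronic energy above the separated molecules at ωB97M-V/def2-TZVP//B3LYP-D3(BJ)/def2-SVP in the gas phase goes with the less negative charge on C1 at the transition state.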